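Bonds to make and bonds to lose in `O=[C:7]=[CH:4]Cl.C[C:8]1=[CH:1]C1>>C[C@:8]12C[C@H:1]1[C@H:4](Cl)[C:7]2=O`: C4-C1 forms, C7-C8 forms, C4-C7 drops to a single bond and C8-C1 drops to a single bond. The step drawn here, read from left to right, is a [2+2] cycloaddition of a ketene with an alkene to a cyclobutanone.

Note to self, going molecule by molecule. The ketene is `O=[C:7]=[CH:4]Cl`, a chain of oxygen, C7 and C4 with chlorine at the end. C7 has a double bond to oxygen and a double bond to C4, and it carries nothing else. C4 bears one chlorine and one hydrogen. The alkene is `C[C:8]1=[CH:1]C1`, a cyclopropene. Its three ring atoms are C8, C1 and a methylene carbon, and the double bond C8-C1 lies inside that ring. C8 bears a methyl group, C1 bears one hydrogen, and the methylene carbon is bonded to both of them.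

The pairing as drawn is C4 with C1 and C7 with C8. The chlorine-bearing ketene carbon is joined to the hydrogen-bearing alkene carbon, and the ketene carbon with the oxygen is joined to the methyl-bearing alkene carbon. No bond breaks outright in this drawing. The carbon-oxygen double bond, the methyl group, the chlorine and the two ring bonds of the methylene carbon all stay as they are.

What is new in `C[C@:8]12C[C@H:1]1[C@H:4](Cl)[C:7]2=O` is a four-membered ring of C8, C1, C4 and C7, a cyclobutanone that shares C8-C1 with the three-membered ring. C7 is now a ketone carbon bonded to C4 and C8. C4 keeps its chlorine and hydrogen, and C8, C1 and C4 are drawn as stereocentres.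

Both barriers count from the separated molecules, at B3LYP-D3(BJ)/def2-SVP in the gas phase, with geometries and harmonic frequencies of that level; in this class two molecules meet at the saddle point. The energy that vibrations keep at absolute zero, the zero-point energy, differs between starting point and saddle point: that difference is added. The barrier goes from 8.7 kcal/mol in electronic energy to 9.9 kcal/mol with zero-point energy: by +1.2 kcal/mol. Four in five of 86 counted reactions of the class show a correction from +0.9 kcal/mol to +1.9 kcal/mol, median +1.4 kcal/mol. For a further reaction of the class: its electronic barrier plus 1.4 kcal/mol, margin 0.5 kcal/mol: enough in at least four of five counted reactions. Here: 10.1 kcal/mol by the sum, 9.9 kcal/mol by the calculation: 0.2 kcal/mol apart, inside the margin. B3LYP-D3(BJ)/def2-SVP puts this step's electronic barrier too low: on the same geometries ωB97M-V/def2-TZVP gives 15.8 kcal/mol.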